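What sits on the reacting atoms? The drawing answers: `CO[C:4](/[CH:7]=[CH:8]/CCC[CH:6]=[CH2:5])=[CH2:2]>>CO[C:4]1=[CH:7][C@H:8]2CCC[C@@H:6]2[CH2:5][CH2:2]1`. A methoxy group stands on C4, and C4 carries the methylene end C2 and is joined to C7. C8 is doubly bonded to C7 and bears a chain of three methylene carbons, and the chain ends at C6, which carries the methylene end C5.

Which bonds have to change? C8-C6 forms and C2-C5 forms. C7-C4 rises to a double bond. C8-C7 drops to a single bond, C4-C2 drops to a single bond and C6-C5 drops to a single bond. The product as drawn holds a six-membered ring fused to a five-membered ring. The step drawn here, read from left to right, is an intramolecular Diels-Alder reaction. The ring fusion at the saddle point is trans.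

How high should the climb be? The forecaster reasoned that the methoxy group would make the cycloaddition somewhat easier than for a bare diene. It reasoned that the unactivated terminal alkene would limit that help. The forecaster argued that the short tether and the trans fusion would add a cost in the bicyclic transition state. The forecaster judged that the barrier would mainly reflect bond formation and lost conjugation. Turning two pi bonds into two sigma bonds should be strongly exothermic. It expected the new five-membered ring and the trans fusion to give some of that back.

Before a number can be trusted, its terms have to be fixed. Energies are given in electronic energy at ωB97M-V/def2-TZVP//B3LYP-D3(BJ)/def2-SVP in the gas phase and a barrier is counted from the reactant at its lowest located minimum, unless something else is named. How high, then, is the saddle point? The calculation gives a 32.9 kcal/mol barrier at ωB97M-V/def2-TZVP//B3LYP-D3(BJ)/def2-SVP in the gas phase, in electronic energy, above the reactant at its lowest located minimum. The blind forecast of 25.0 kcal/mol for the barrier in electronic energy above the reactant at its lowest located minimum at ωB97M-V/def2-TZVP//B3LYP-D3(BJ)/def2-SVP in the gas phase turned out 7.9 kcal/mol too low.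

Does the figure stay put under a change of method? Level after level on the same structures (the saddle point and the minima on both sides, from B3LYP-D3(BJ)/def2-SVP), the barrier in electronic energy above the reactant at its lowest located minimum in the gas phase reads 28.0 kcal/mol at B3LYP-D3(BJ)/def2-SVP, 27.5 kcal/mol at B3LYP-D3(BJ)/6-31G(d), 30.5 kcal/mol at B3LYP-D3(BJ)/def2-TZVP, 26.8 kcal/mol at PBE0-D3(BJ)/def2-TZVP and 32.9 kcal/mol at ωB97M-V/def2-TZVP. How far does each one stand from the level of the geometry? Set against B3LYP-D3(BJ)/def2-SVP, B3LYP-D3(BJ)/6-31G(d)//B3LYP-D3(BJ)/def2-SVP moves the barrier, counted from the reactant at its lowest located minimum, by 0.5 kcal/mol: the two values count as about the same; both barriers are in electronic energy in the gas phase. Next, on the same functional, set against B3LYP-D3(BJ)/def2-SVP, B3LYP-D3(BJ)/def2-TZVP//B3LYP-D3(BJ)/def2-SVP raises the barrier, counted from the reactant at its lowest located minimum, by 2.5 kcal/mol; both barriers are in electronic energy in the gas phase. A change of functional as well is the third case: set against B3LYP-D3(BJ)/def2-SVP, PBE0-D3(BJ)/def2-TZVP//B3LYP-D3(BJ)/def2-SVP lowers the barrier, counted from the reactant at its lowest located minimum, by 1.2 kcal/mol; both barriers are in electronic energy in the gas phase.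

And a continuum medium around the molecule? The barrier, counted from the reactant at its lowest located minimum, moves by 0.2 kcal/mol on the way from the gas phase into a conductor-like polarizable continuum model of acetonitrile, at B3LYP-D3(BJ)/def2-SVP, in electronic energy: the two values count as about the same. Next comes a further case: the barrier, counted from the reactant at its lowest located minimum, moves by 0.1 kcal/mol on the way from the gas phase into the SMD (solvation model based on density) continuum model of acetonitrile, at B3LYP-D3(BJ)/def2-SVP, in electronic energy: the two values count as about the same. Then the other solvent has its turn. The barrier, counted from the reactant at its lowest located minimum, moves by 0.2 kcal/mol on the way from the gas phase into a conductor-like polarizable continuum model of toluene, at B3LYP-D3(BJ)/def2-SVP, in electronic energy: the two values count as about the same. One case remains: the barrier, counted from the reactant at its lowest located minimum, moves by 0.2 kcal/mol on the way from the gas phase into the SMD (solvation model based on density) continuum model of toluene, at B3LYP-D3(BJ)/def2-SVP, in electronic energy: the two values count as about the same.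

Where does the step lead? The calculation reports a reaction energy of -31.7 kcal/mol at B3LYP-D3(BJ)/def2-SVP in the gas phase, in electronic energy, between the minima at the two ends of the path. The path also has a reaction energy of -34.6 kcal/mol at ωB97M-V/def2-TZVP//B3LYP-D3(BJ)/def2-SVP in the gas phase, in electronic energy, between the minima at the two ends of the path. Reactant and product give a reaction energy of -34.9 kcal/mol at ωB97M-V/def2-TZVP//B3LYP-D3(BJ)/def2-SVP in the gas phase, in electronic energy, between the reactant and the product, each at its lowest located minimum. The blind forecast of -40.0 kcal/mol for the reaction energy in electronic energy between the reactant and the product, each at its lowest located minimum at ωB97M-V/def2-TZVP//B3LYP-D3(BJ)/def2-SVP in the gas phase turned out 5.1 kcal/mol too low.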